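`C[C:8](=[CH2:3])[C:5](F)=[CH2:6].FC(F)[CH:2]=[O:4]`

Notes on this series, structures first. The diene in all four members is `[CH2:3]=[C:8](C)[C:5](=[CH2:6])F`: a fluorine sits on C5, a methyl sits on C8, and the two ends, C6 and C3, are plain methylenes. C6 is the end next to the fluorine-bearing carbon, and C3 is the end next to the methyl-bearing carbon. The partner is an aldehyde with its carbon labelled C2 and its oxygen labelled O4, and C2 carries one hydrogen plus the group that varies. That group sits directly on a reacting atom.

The difluoromethyl member as drawn: `C[C:8](=[CH2:3])[C:5](F)=[CH2:6].FC(F)[CH:2]=[O:4]>>C[C:8]1=[C:5](F)[CH2:6][C@@H:2](C(F)F)[O:4][CH2:3]1`. C6-C2 forms and C3-O4 forms, and the reacting atoms make a ring of six atoms at the transition state. C5-C8 rises to a double bond, while C6-C5, C8-C3 and C2-O4 each drops to a single bond. The labels mean the same thing in all four members.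

Now the partners, which differ at one place only. In `[O:4]=[CH:2]C(F)F` the carbon on C2 carries two fluorines and a hydrogen. `COC([CH:2]=[O:4])OC` and `[O:4]=[CH:2]C1OCCO1` both put a carbon with two oxygens on C2. In the dimethoxymethyl member each of those oxygens carries its own methyl, and in the 1,3-dioxolan-2-yl member a two-carbon bridge ties them into a five-membered ring. `[O:4]=[CH:2]c1ncco1` stands apart: C2 is bonded to a carbon of a five-membered ring, and that carbon sits between the ring oxygen and the ring nitrogen. Three kinds of group, then: a carbon with fluorines, a carbon with two oxygens, and a ring carbon.

What would one expect from these drawings alone? The forecaster reasoned that the electronic pull and the size of the group on C2 would decide the order. The forecaster expected the lowest barrier from the difluoromethyl member, since that group should be the strongest inductive acceptor of the four and should have no conjugating system to settle the free aldehyde. The forecaster judged that the oxazol-2-yl member would come second. Its ring should be electron-poor and should spread out the negative charge on the carbonyl fragment, but conjugation would also settle the free aldehyde and would have to be partly given up. The forecaster thought that the two groups with oxygens would withdraw only weakly. It expected that the tied-back ring of the 1,3-dioxolan-2-yl group would interfere little with the diene, and that the freely rotating methoxy arms of the dimethoxymethyl group would donate more and get in the way of the approach. The forecaster judged that the 1,3-dioxolan-2-yl member would stand third and the dimethoxymethyl member highest.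

Now the energies. Unless something else is named, barriers are counted from the separated molecules and given in electronic energy, in the gas phase, at ωB97M-V/def2-TZVP//B3LYP-D3(BJ)/def2-SVP. Each member's transition state is the exo one; the endo paths are not compared here.

As to the sequence of the four climbs, the blind forecast that the barriers would rise in the order the difluoromethyl member, the oxazol-2-yl member, the 1,3-dioxolan-2-yl member and the dimethoxymethyl member does not hold: in rising order of the barrier in electronic energy above the separated molecules at ωB97M-V/def2-TZVP//B3LYP-D3(BJ)/def2-SVP in the gas phase: the difluoromethyl member, 18.8 kcal/mol, and the 1,3-dioxolan-2-yl member, 18.9 kcal/mol, about the same; the dimethoxymethyl member, 21.4 kcal/mol; the oxazol-2-yl member, 24.1 kcal/mol. In the calculation that comes to a range of 5.3 kcal/mol between the lowest and the highest value of the barrier in electronic energy above the separated molecules at ωB97M-V/def2-TZVP//B3LYP-D3(BJ)/def2-SVP in the gas phase in the series.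

Next, the transition states themselves. The charges are IAO charges and the bond orders are of Wiberg's kind, in the IAO basis, at B3LYP-D3(BJ)/def2-SVP.

How evenly do the two new bonds come in? In rising order of the synchronicity at the transition state: the difluoromethyl member, 0.78, and the 1,3-dioxolan-2-yl member, 0.80, and the dimethoxymethyl member, 0.83, about the same; the oxazol-2-yl member, 1.00. Looking at particular members, at the transition state of the difluoromethyl member, C6-C2 is further along than C3-O4, and C6-C2 is further along than C3-O4 at the transition state of the 1,3-dioxolan-2-yl member. C3-O4 and C6-C2 are about equally far along at the transition state of the oxazol-2-yl member.

And how far along is the pair of them at the saddle point? On average the two forming bonds stand at 39% of their change in bond order at the transition state of the difluoromethyl member, and on average the two forming bonds stand at 40% of their change in bond order at the transition state of the dimethoxymethyl member. Beside these, on average the two forming bonds stand at 41% of their change in bond order at the transition state of the 1,3-dioxolan-2-yl member, and on average the two forming bonds stand at 42% of their change in bond order at the transition state of the oxazol-2-yl member. Placed on the path, the transition state of the difluoromethyl member is early. The transition state of the dimethoxymethyl member is central, the transition state of the 1,3-dioxolan-2-yl member is central, and the transition state of the oxazol-2-yl member is central.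

Charges next, member against member, beginning with the carbonyl oxygen. In rising order of the charge on O4 at the transition state: the 1,3-dioxolan-2-yl member, -0.47 e, and the difluoromethyl member, -0.46 e, and the dimethoxymethyl member, -0.45 e, about the same; the oxazol-2-yl member, -0.41 e. For the carbonyl carbon the calculation has C2 with a charge of 0.12 e at the transition state of the difluoromethyl member and C2 with a charge of 0.12 e at the transition state of the oxazol-2-yl member. Beside them stand C2 with a charge of 0.13 e at the transition state of the 1,3-dioxolan-2-yl member and C2 with a charge of 0.14 e at the transition state of the dimethoxymethyl member. At the methylene ends of the diene, the difluoromethyl member has C6 with a charge of -0.34 e at the transition state of the difluoromethyl member and C3 with a charge of -0.14 e. The oxazol-2-yl member has C6 with a charge of -0.35 e at the transition state of the oxazol-2-yl member and C3 with a charge of -0.11 e.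

One quantity remains, the energy of the whole reaction. In the calculation, in rising order of the reaction energy in electronic energy between the separate, relaxed molecules of the two sides at ωB97M-V/def2-TZVP//B3LYP-D3(BJ)/def2-SVP in the gas phase: the difluoromethyl member, -34.1 kcal/mol; the 1,3-dioxolan-2-yl member, -32.9 kcal/mol; the dimethoxymethyl member, -31.8 kcal/mol; the oxazol-2-yl member, -28.5 kcal/mol.

Does the reaction energy go along with the barrier here?

Among the four members, in every pair that differs in both, the lower barrier in electronic energy above the separated molecules at ωB97M-V/def2-TZVP//B3LYP-D3(BJ)/def2-SVP in the gas phase goes with the lower reaction energy between the separate, relaxed molecules of the two sides.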